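How high is the barrier of the step in front of you, and what energy does the step finish with? Look at the reaction before anything else, with the reacting atoms labelled: `N1(C)CC[CH:1](CC1)[c:8]1nc(N)nc(C(C)(C)C)c1.c1cc2c(cc1)C([N:9](C2=O)[O:5])=O>>[C:1]1([c:8]2cc(nc(n2)N)C(C)(C)C)CCN(CC1)C.c1cccc2c1C([N:9]([OH:5])C2=O)=O`

Start on the left, with the substrate. What do you see? A six-membered ring with a methyl group on its nitrogen. Opposite that nitrogen stands C1, which carries H1 and is bonded to C8. And C8? It belongs to a second six-membered ring, one with two ring nitrogens, a tert-butyl group and an amino group.

Now the partner, the phthalimide oxyl. Its O5 sits on N9, and N9 is flanked by two carbonyl groups in a five-membered ring fused to a benzene ring. O5 is drawn with an unpaired electron.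

Which bonds have to change? Compare the two sides. C1-H1 breaks and H1-O5 forms. On the right, C1 carries the unpaired electron, and O5 carries the former H1.

In kind, the step is a hydrogen atom transfer to the phthalimide N-oxyl radical.

So what is open? How long are the two bonds at the saddle point? Do the bonds next to the reacting atoms respond? And what does the step cost?

Take two reference lengths from the drawn sides. On the left, the substrate has C1-H1 of length 1.10 Å at the path's start; on the right, the new bond appears with an H1-O5 separation of 0.99 Å at the product end.

What about the transition state itself? The optimised structure has 1.28 Å for H1-O5 and 1.28 Å for C1-H1 in the transition structure.

Now the neighbours. Look at the bond that joins C1 to the ring: the computation yields C1-C8 of length 1.52 Å at the path's start, C1-C8 measuring 1.50 Å in the transition state and C1-C8 measuring 1.42 Å at the path's end.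

And on the partner's side? The bond between O5 and the ring nitrogen shows N9-O5 measuring 1.25 Å at the path's start, N9-O5 measuring 1.32 Å in the transition structure and N9-O5 measuring 1.36 Å at the path's end.

That leaves the energies, our opening question. The measure is gas-phase electronic energy, from the complex of the two partners. OrbMol v2 (a neural network potential) supplied the geometries and energies. The potential imitates ωB97M-V with def2-TZVPD. A small network taught on like steps at the potential's target DFT level adjusted the electronic energies and left the geometries unchanged.

How high is the climb? The calculation gives an activation barrier of 17.9 kcal/mol. Just one starting conformer and arrangement of the partners was followed.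

And what does the step finish with? It comes out with a -6.9 kcal/mol reaction energy between the two end minima, with the products still together as one complex. Zero-point energy is not part of the electronic energies, while a hydrogen moves in this step. The drawing leaves out a hydrogen bond from the former H1 to a ring nitrogen (one bond from C8), present at the end.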